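Notes on the double hydrogen transfer, for later. The forecaster saw the structures, the bonds that change, the level and the medium, and it saw no number of the calculation. Partner A is `[CH3:8][OH:4]`, which bears H4, O4, C8 and H8, and partner B is `C[C:5](=[O:3])C(N)O`, which bears O3 and C5. Reading the drawn structures, H8 leaves C8 for C5, and H4 leaves O4 for O3. So C5-H8 and O3-H4 form, while C8-H8 and O4-H4 break. In the same step C8-O4 rises to a double bond and C5-O3 drops to a single bond. The products are `[CH2:8]=[O:4]` and `C[CH:5]([OH:3])C(N)O`. At the transition state the reacting atoms form a ring of six atoms: C8, H8, C5, O3, H4 and O4.

The forecaster reasoned that a carbon-hydrogen bond would have to break with no metal and no strong acid or base to polarize it. It reasoned that H8 would have to approach a ketone carbon that would be moderately electrophilic at best. The forecaster judged that the groups on C5 would do little to activate that carbon. The forecaster guessed a figure for the barrier from these points. It expected the step to be roughly thermoneutral to somewhat uphill. It reasoned that this would keep the transition state near the middle of the path. The forecaster pictured the transfer of H4 between the two oxygens as nearly symmetric. It expected H8 to sit roughly midway between C8 and C5. It guessed a length for O4-H4 and one for C5-H8. It concluded that the transition state would be central.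

Now the calculation, with the height of the climb first. The level is ωB97M-V/def2-TZVP//B3LYP-D3(BJ)/def2-SVP in the gas phase and the energies are given in electronic energy, unless something else is named; a barrier is counted from the complex of the two partners. On the geometries optimised at B3LYP-D3(BJ)/def2-SVP, the saddle point's and those of the minima on both sides, the barrier in electronic energy above the complex of the two partners in the gas phase comes to 37.9 kcal/mol at B3LYP-D3(BJ)/def2-SVP, 40.6 kcal/mol at M06-2X/def2-TZVP and 42.5 kcal/mol at ωB97M-V/def2-TZVP. The blind forecast of 43.0 kcal/mol for the barrier in electronic energy above the complex of the two partners at ωB97M-V/def2-TZVP//B3LYP-D3(BJ)/def2-SVP in the gas phase was 0.5 kcal/mol too high, which counts as a hit.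

Next, what the climb asks of each partner. The electronic distortion energy of partner A at B3LYP-D3(BJ)/def2-SVP in the gas phase, 53.2 kcal/mol, is larger than that of partner B, 23.4 kcal/mol. Against that cost stands an electronic interaction energy of -46.8 kcal/mol between the two distorted partners at the transition state at B3LYP-D3(BJ)/def2-SVP in the gas phase.

The frontier orbitals of the two partners come next. The calculation places the HOMO of partner A at -7.3 eV at B3LYP-D3(BJ)/def2-SVP and the LUMO of partner B at -0.8 eV at B3LYP-D3(BJ)/def2-SVP. For the reverse pairing it has the HOMO of partner B at -6.6 eV at B3LYP-D3(BJ)/def2-SVP and the LUMO of partner A at 1.4 eV at B3LYP-D3(BJ)/def2-SVP. The gap from the HOMO of partner B to the LUMO of partner A at B3LYP-D3(BJ)/def2-SVP, 8.0 eV, is larger than the gap from the HOMO of partner A to the LUMO of partner B at B3LYP-D3(BJ)/def2-SVP, 6.5 eV.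

Now the lengths, starting with the carbon that takes up H8. The optimised structures have C5-H8 at 1.11 Å at the product end of the path and C5-H8 at 1.36 Å at the transition state. The forecast of 1.40 Å for C5-H8 was 0.04 Å too long, which counts as a hit. For O4, the path runs through O4-H4 at 0.97 Å at the reactant end of the path and O4-H4 at 1.24 Å at the transition state. The forecast of 1.18 Å for O4-H4 was 0.06 Å too short, which counts as a hit. The other two bonds of the ring come in with O3-H4 at 1.15 Å and C8-H8 at 1.33 Å.

The saddle point carries a single imaginary frequency of 1435i cm-1. On the oxygen atoms, O4-H4 makes up 30% of the stretching of the four forming and breaking bonds in the imaginary mode, and O3-H4 makes up 26% of the stretching of the four forming and breaking bonds in the imaginary mode. On the carbon atoms, C5-H8 makes up 23% of the stretching of the four forming and breaking bonds in the imaginary mode, and C8-H8 makes up 20% of the stretching of the four forming and breaking bonds in the imaginary mode.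

Last comes the question of how far each bond has come. The charges are IAO charges and the bond orders are of Wiberg's kind, in the IAO basis, at B3LYP-D3(BJ)/def2-SVP. The two carbon-oxygen bonds show a bond order of 1.36 for C8-O4 at the transition state and a bond order of 1.28 for C5-O3. The bond order of C8-H8 at the transition state, 0.49, is larger than that of O4-H4, 0.39. The bond order of C5-H8 at the transition state, 0.44, and that of O3-H4, 0.48, are about the same. On the carbon atoms, C8-H8 has made 49% of its change in bond order at the transition state, and C5-H8 has made 48% of its change in bond order. At the transition state, C8-H8 and C5-H8 are about equally far along. On the oxygen atoms, O4-H4 has made 55% of its change in bond order at the transition state, and O3-H4 has made 55% of its change in bond order. O3-H4 and O4-H4 are about equally far along at the transition state. Over the whole path, along the path the bonds change in one stage, and along the path O3-H4 and C5-H8 change together. On average the four forming and breaking bonds stand at 52% of their change in bond order at the transition state. The blind forecast that the transition state would be central holds: this is a central transition state.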